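Start with the groups on the reacting atoms: partner A is `O=C[c:9]1nc[cH:4][n:7][n:3]1`, which bears N3, C4, N7 and C9, and partner B is `[CH:5]#[C:2]C(C)(C)C(=O)C(F)(F)F`, which bears C2 and C5. A formyl group sits on C9, and a hydrogen sits on C4. N3 and N7 are bonded to each other, N3 to C9 and N7 to C4. In partner B, C5 carries a hydrogen, and C2 carries a carbon with two methyl groups and a trifluoroacetyl group. The two ends of the alkyne differ in the same way as the two ring carbons: one end of each carries a hydrogen, the other a carbon group. The step as drawn is `O=C[c:9]1nc[cH:4][n:7][n:3]1.CC(C)(C(=O)C(F)(F)F)[C:2]#[CH:5]>>CC(C)(C(=O)C(F)(F)F)[c:2]1[c:9](C=O)nc[cH:4][cH:5]1.[N:7]#[N:3]`.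

As drawn, from left to right, this step is a Diels-Alder reaction of a triazine or pyridazine with an alkyne in which dinitrogen leaves in the same kinetic step. From the saddle point the path followed at this level leads down to the aromatic ring and dinitrogen and passes the bicyclic adduct's geometry without stopping at a minimum.

C9-C2 and C4-C5 form, C9-N3 and N7-C4 break, and N3 and N7 leave as dinitrogen. What has to be known about these bonds at the saddle point? Which new bond is closer to its final length, and do the two bonds to nitrogen stretch alike? The optimised structure has C9-C2 at 2.44 Å and C4-C5 at 2.02 Å and C9-N3 at 1.38 Å and N7-C4 at 1.39 Å at the transition state. The bonds that break start from a C9-N3 distance of 1.34 Å at the reactant end of the path and an N7-C4 distance of 1.33 Å. The new bonds end at a C9-C2 distance of 1.42 Å at the product end of the path and a C4-C5 distance of 1.39 Å.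

Lengths leave one question open, and it takes a second measure: by bond order is meant the Wiberg bond order in the IAO basis, by charge the IAO charge, at B3LYP-D3(BJ)/def2-SVP. How far has each new bond come? C9-C2 has made 18% of its change in bond order at the transition state, and C4-C5 has made 30% of its change in bond order. And the two that break? C9-N3 has made 14% of its change in bond order, and N7-C4 has made 17% of its change in bond order. In what order do the bonds move? Along the path C9-N3 lags behind C4-C5, and along the path C9-N3 and N7-C4 change together. Does anything stop along the way? The path runs in two stages through a single transition state, with no minimum between them. Where does the saddle point lie between the two ends? The transition state is early, and the four forming and breaking bonds have made 20% of their change in bond order on average at the transition state.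

Which partner gives electrons on the way there? Partner B has given up 0.09 e of charge at the transition state, and partner A has taken up 0.09 e of charge at the transition state. What do the frontier orbitals show? The gap from the HOMO of partner B to the LUMO of partner A at B3LYP-D3(BJ)/def2-SVP, 4.8 eV, is smaller than the gap from the HOMO of partner A to the LUMO of partner B at B3LYP-D3(BJ)/def2-SVP, 5.1 eV.

Now the energies: unless the sentence names something else, read every energy as electronic energy at ωB97M-V/def2-TZVP on geometries from B3LYP-D3(BJ)/def2-SVP in the gas phase and every barrier as measured from the separated molecules. How high is the climb? The calculation gives a barrier of 24.6 kcal/mol at ωB97M-V/def2-TZVP//B3LYP-D3(BJ)/def2-SVP in the gas phase, in electronic energy, above the separated molecules. What does it cost to bend each partner into shape, and what comes back from their contact? The 21.6 kcal/mol of electronic energy to distort partner A, the 18.0 kcal/mol of electronic energy to distort partner B and the electronic interaction energy of -21.2 kcal/mol between them add up to the barrier of 18.4 kcal/mol in electronic energy above the separated molecules at B3LYP-D3(BJ)/def2-SVP in the gas phase. Where does the step end? The calculation arrives at a reaction energy of -104.0 kcal/mol at ωB97M-V/def2-TZVP//B3LYP-D3(BJ)/def2-SVP in the gas phase, in electronic energy, between the separate, relaxed molecules of the two sides.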